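Student: What happens when these two molecules meet, `O=[C:4]=[CH:1]Cl.BrC=[C:9]=[O:5]>>O=[C:4]1[C@H:1](Cl)/[C:9](=C/Br)[O:5]1`, and how close does a forecast from the structures alone come?

Tutor: Looking at the two structures, the forecaster thought that the two new bonds would not form evenly. We will come back to that thought, but let us begin with what the drawing itself tells us. As drawn, from left to right, this step is a [2+2] cycloaddition of two ketenes to a 4-alkylidene beta-lactone (the diketene type). Partner A is `O=[C:4]=[CH:1]Cl`, which bears C1 and C4, and partner B is `[O:5]=[C:9]=CBr`, which bears O5 and C9. In the drawn product, `O=[C:4]1[O:5]/[C:9](=C\Br)[C@H:1]1Cl`, four atoms make up the ring: C1, C4, O5 and C9. Two bonds form, C1-C9 and C4-O5. C1-C4 drops to a single bond, and C9-O5 drops to a single bond. C1 keeps its chlorine, C4 keeps its carbonyl oxygen, and C9 keeps its link to the carbon that bears the bromine.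

Now follow the forecaster's reasoning from there. The forecaster reasoned that the terminal carbon C1 of partner A would attack the central carbon C9 of partner B. It reasoned that C1-C9 would be well along at the transition state. It thought that O5 would only be starting to swing toward C4. The forecaster expected a short C1-C9 distance and a clearly longer C4-O5 distance at that point. The bromine on partner B was expected to make C9 more electrophilic, and the chlorine on partner A was expected to stabilise a negative charge that the forecaster mistakenly thought would develop at C4, though attack by C1 on C9 makes C4 positive and acylium-like. The forecaster concluded that both halogens would bring the barrier below that of the parent ketenes. The forecaster judged that the transition state would be central, because one bond should be well along while the other should have hardly begun.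

Keep those expectations in mind, and let us turn to the calculation, one question at a time. For the energies that follow, the level is ωB97M-V/def2-TZVP//B3LYP-D3(BJ)/def2-SVP in the gas phase and the energies are given in electronic energy with zero-point energy, unless something else is named; a barrier is counted from the complex of the two partners. How high is the climb? The calculation gives a barrier in electronic energy with zero-point energy above the complex of the two partners at ωB97M-V/def2-TZVP//B3LYP-D3(BJ)/def2-SVP in the gas phase that comes to 17.4 kcal/mol. The blind forecast of 21.0 kcal/mol for the barrier in electronic energy with zero-point energy above the complex of the two partners at ωB97M-V/def2-TZVP//B3LYP-D3(BJ)/def2-SVP in the gas phase came out 3.6 kcal/mol too high. The whole step comes with a reaction energy in electronic energy with zero-point energy between the minima at the two ends of the path at ωB97M-V/def2-TZVP//B3LYP-D3(BJ)/def2-SVP in the gas phase that comes to -29.0 kcal/mol.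

Now take the forming bonds, one at a time. The optimised structure has C1-C9 at 1.79 Å at the transition state. The forecast of 2.05 Å for C1-C9 came out 0.26 Å too long. The path ends with C1-C9 at 1.51 Å at the product end of the path. On the oxygen side of the ring, the computed geometry has C4-O5 at 2.54 Å at the transition state. The forecast of 2.45 Å for C4-O5 came out 0.09 Å too short, which counts as a hit. Ring closure on this side comes with C4-O5 at 1.39 Å at the product end of the path.

The orbitals of the two partners are the next thing to look at. The gap from the HOMO of partner A to the LUMO of partner B at B3LYP-D3(BJ)/def2-SVP, 4.2 eV, and the gap from the HOMO of partner B to the LUMO of partner A at B3LYP-D3(BJ)/def2-SVP, 4.4 eV, are about the same.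

Lengths are one way to follow the bonds, and there is a second way. For this second measure, by bond order is meant the Wiberg bond order in the IAO basis, by charge the IAO charge, at B3LYP-D3(BJ)/def2-SVP. Between the partners, partner A has given up 0.38 e of charge at the transition state, and partner B has taken up 0.38 e of charge at the transition state. Along the path the bonds change in one stage, and along the path C1-C9 changes before C4-O5. The forming bonds stand at C1-C9 with a bond order of 0.54 at the transition state and C4-O5 with a bond order of 0.10. The old bonds of the two partners stand at C1-C4 with a bond order of 1.26 and C9-O5 with a bond order of 1.59. How far have the forming bonds come? C1-C9 has covered 55% of the way to its product bond order, and C4-O5 has covered 10% of the way to its product bond order. The two forming bonds have made 32% of their change in bond order on average. The blind forecast that the transition state would be central does not hold: the transition state is early.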